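`C[C:3](=O)[CH:9](C)[CH2:5][C:8](C)(N)[OH:7]`

Six atoms make up the ring in which the bonds change at the saddle point: C3, C9, C5, C8, O7 and H7. The starting material is `CC(=O)C(C)CC(C)(N)O`, drawn with labels as `C[C:3](=O)[CH:9](C)[CH2:5][C:8](C)(N)[OH:7]`. C3 is the ketone carbon and carries a methyl group. C9 is its neighbour, also with a methyl group. C5 is the methylene link, and C8 bears a methyl group, an amino group and the hydroxyl group O7-H7.

Going round the ring, three bonds break and one forms. The O7-H7 bond breaks and the hydrogen goes to the ketone carbon, where C3-H7 forms. The C9-C3 bond breaks, which releases the acetyl unit with its new hydrogen as `CC=O`. The C8-C5 bond breaks as well. What remains of the chain is a pair of carbons, and C9-C5 rises to a double bond to give `C=CC`. On the other fragment C8-O7 rises to a double bond, giving `CC(N)=O`. One molecule becomes three in the same step.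

For anyone planning around such a fragmentation, the open questions are practical ones. How high is the barrier for pulling apart two carbon-carbon bonds while a hydrogen crosses the ring? How far does that number depend on the level at which the energy is taken? What does the split into three fragments cost or return in energy?

A word on conventions comes before any energy: the level is B3LYP-D3(BJ)/def2-SVP in the gas phase and the energies are given in electronic energy, unless something else is named; a barrier is counted from the minimum at the reactant end of the path.

For the height of the saddle point, the barrier in electronic energy above the minimum at the reactant end of the path in the gas phase, always with the saddle point and the minima on both sides as optimised at B3LYP-D3(BJ)/def2-SVP, comes to 76.8 kcal/mol at B3LYP-D3(BJ)/def2-SVP, 77.6 kcal/mol at B3LYP/def2-SVP and 87.1 kcal/mol at M06-2X/def2-TZVP.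

Next come the reaction energies, taken in the same order of levels. The geometry's own level yields a 9.1 kcal/mol reaction energy in electronic energy between the minima at the two ends of the path at B3LYP-D3(BJ)/def2-SVP in the gas phase. A single point then delivers a 4.1 kcal/mol reaction energy in electronic energy between the minima at the two ends of the path at B3LYP/def2-SVP//B3LYP-D3(BJ)/def2-SVP in the gas phase. The third level returns a 14.9 kcal/mol reaction energy in electronic energy between the minima at the two ends of the path at M06-2X/def2-TZVP//B3LYP-D3(BJ)/def2-SVP in the gas phase.

Now the shifts of the barrier against the geometry's own level. Set against B3LYP-D3(BJ)/def2-SVP, B3LYP/def2-SVP//B3LYP-D3(BJ)/def2-SVP moves the barrier, counted from the minimum at the reactant end of the path, by 0.8 kcal/mol, which counts as about the same, both in electronic energy in the gas phase. Set against B3LYP-D3(BJ)/def2-SVP, M06-2X/def2-TZVP//B3LYP-D3(BJ)/def2-SVP raises the barrier, counted from the minimum at the reactant end of the path, by 10.3 kcal/mol, both in electronic energy in the gas phase.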